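`O=[N+]([O-])c1cccc(/[CH:8]=[CH:5]/[O:9][CH2:1][C:3]#[CH:4])c1>>O=[N+]([O-])c1cccc([C@H:8]([CH:4]=[C:3]=[CH2:1])[CH:5]=[O:9])c1`

`CCOC(=O)/[CH:8]=[CH:5]/[O:9][CH2:1][C:3]#[CH:4]>>CCOC(=O)[C@H:8]([CH:4]=[C:3]=[CH2:1])[CH:5]=[O:9]`

The two reactions drawn here belong to one class: read from left to right, each is a propargyl Claisen-type [3,3]-sigmatropic rearrangement to an allene.

Same in both: the reacting frame. O9 carries a propargyl arm, with C1 as its methylene and C3 and C4 as the alkyne, C4 being the terminal carbon with its hydrogen. On the other side of O9 sits a vinyl unit, C5 double-bonded to C8, drawn trans, with C5 the carbon attached to oxygen.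

Bond changes, same for both members: C8-C4 forms and O9-C1 breaks. The atoms C8, C5, O9, C1, C3 and C4 make up the ring of six at the transition state. C5-O9 rises to a double bond, C8-C5 drops to a single bond, and C1-C3 rises to a double bond. C3-C4 is drawn triple on the left and double on the right.

The one thing changed is the group on C8. In the 3-nitrophenyl member, C8 is bonded to a carbon of a benzene ring that has a nitro group meta to that carbon. In the ethoxycarbonyl member, C8 is bonded to the carbonyl carbon of an ethyl ester. So the varied group sits on a reacting atom, the one that gains the new bond to C4.

Products: each member ends as an aldehyde, with C5 and O9 as the formyl group. C8 now carries a hydrogen, the varied group, C5 and C4. The allene runs C4, C3, C1, with C1 as its terminal methylene.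

No lower barrier is named where the two lie within 1.0 kcal/mol; the two barriers have the same kind of zero: the reactant at its lowest located minimum; each structure is the one optimised at B3LYP-D3(BJ)/def2-SVP, whatever the level of its energy; the kind of energy and the medium stay the same throughout: electronic energy, in the gas phase.

At B3LYP-D3(BJ)/def2-SVP one finds a barrier of 27.3 kcal/mol for the 3-nitrophenyl member and of 30.2 kcal/mol for the ethoxycarbonyl member; between the two lies a gap of 2.9 kcal/mol, the 3-nitrophenyl member being the lower.

The barriers at B3LYP-D3(BJ)/def2-TZVP are 25.7 kcal/mol for the 3-nitrophenyl member and 29.0 kcal/mol for the ethoxycarbonyl member; between the two lies a gap of 3.3 kcal/mol, the 3-nitrophenyl member being the lower.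

Going from B3LYP-D3(BJ)/def2-SVP to B3LYP-D3(BJ)/def2-TZVP, the barrier of the 3-nitrophenyl member moves by -1.6 kcal/mol, that of the ethoxycarbonyl member by -1.2 kcal/mol; with its sign, as the ethoxycarbonyl member's barrier less the 3-nitrophenyl member's, the gap reads +2.9 kcal/mol and then +3.3 kcal/mol: a move of 0.4 kcal/mol.

For the 79 pairs counted in this class, which 54 reactions make up, a single barrier moves by a median of 1.2 kcal/mol, the gap of a pair by a median of 0.3 kcal/mol, signs left aside; eight of ten gaps stay within 0.4 kcal/mol; of the 64 pairs whose gap is called at B3LYP-D3(BJ)/def2-SVP, the order at B3LYP-D3(BJ)/def2-TZVP is the same in 64, the reverse in none and too close to call in none; this pair is among those counted.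

If a further pair of this class is in question, the gap at B3LYP-D3(BJ)/def2-TZVP is usually found within 0.4 kcal/mol of the gap at B3LYP-D3(BJ)/def2-SVP; a barrier by itself moves by 1.2 kcal/mol in the median, at least twice as far as a gap (0.3 kcal/mol); these numbers leave aside how near either level comes to the truth.

This pair's own move of the gap, 0.4 kcal/mol, lies within the 0.4 kcal/mol that covers eight cases of ten; the order of the two holds, with the 3-nitrophenyl member the lower at B3LYP-D3(BJ)/def2-SVP as at B3LYP-D3(BJ)/def2-TZVP.

How often such an estimate holds was counted on some computed cases of the class; for further cases it may hold less often.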